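The 3,5-difluorophenyl member: `C[C:3]1(C)[CH:7]=[C:6](c2cc(F)cc(F)c2)[CH:2]=[CH:1][S:5]1>>C[C:3](C)=[CH:7]/[C:6](c1cc(F)cc(F)c1)=[CH:2]\[CH:1]=[S:5]`

The 4-bromophenyl member: `C[C:3]1(C)[CH:7]=[C:6](c2ccc(Br)cc2)[CH:2]=[CH:1][S:5]1>>C[C:3](C)=[CH:7]/[C:6](c1ccc(Br)cc1)=[CH:2]\[CH:1]=[S:5]`

Each of the two reactions drawn here, read from left to right, is a six-electron ring opening of a 2H-thiopyran, in which the bond from sulfur to the saturated ring carbon breaks, to an open-chain thiocarbonyl compound with a cis middle double bond.

The one change from one drawing to the other is the aryl group on C6: the 3,5-difluorophenyl member carries a phenyl ring with fluorine on both meta carbons, and the 4-bromophenyl member carries a phenyl ring with bromine on the para carbon. Every other atom is drawn alike in both. Each starting material is a six-membered ring of five carbons and one sulfur, running S5, C1, C2, C6, C7, C3 and back to S5. C3 is the saturated ring carbon and bears two methyl groups. The ring holds two carbon-carbon double bonds, C7-C6 and C2-C1. In both members S5-C3 breaks, and no new bond forms between atoms that were apart. In the drawing, C7-C6 and C2-C1 each drop to a single bond, while C3-C7, C6-C2 and S5-C1 each rise to a double bond. The aryl group sits on neither end of the breaking bond. C6 stands across the ring from S5, with C7 between it and C3, and both of its chain bonds change order while it keeps all its neighbours. The fluorine and bromine atoms lie further off, out on the aryl ring. Each product is an open chain: a thiocarbonyl end at C1 and S5, then the C6-C2 double bond with the aryl group on C6, then the C3-C7 double bond capped by the two methyl groups on C3.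

The energies at both levels rest on the geometries optimised at B3LYP-D3(BJ)/def2-SVP; all barriers here are electronic energies in the gas phase; a barrier means, for both members, the height above the reactant at its lowest located minimum; two barriers that lie 1.0 kcal/mol or less apart count as too close to call.

For the 3,5-difluorophenyl member the barrier at M06-2X/def2-TZVP is 28.8 kcal/mol, for the 4-bromophenyl member it is 30.5 kcal/mol: the two lie 1.7 kcal/mol apart, and the 3,5-difluorophenyl member has the lower barrier.

At ωB97M-V/def2-TZVP the calculation gives 30.2 kcal/mol for the 3,5-difluorophenyl member and 32.0 kcal/mol for the 4-bromophenyl member; the gap is 1.8 kcal/mol, and the lower barrier is the 3,5-difluorophenyl member's.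

Set against M06-2X/def2-TZVP, ωB97M-V/def2-TZVP moves the 3,5-difluorophenyl member's barrier by +1.4 kcal/mol and the 4-bromophenyl member's by +1.5 kcal/mol; the gap between the two, counted as the 4-bromophenyl member's barrier less the 3,5-difluorophenyl member's, changes from +1.7 kcal/mol to +1.8 kcal/mol, by 0.1 kcal/mol.

For the 263 pairs counted in this class, which 242 reactions make up, 1.2 kcal/mol is the median size of a barrier's move and 0.2 kcal/mol that of a gap's; eight of ten gaps move by 0.4 kcal/mol or less; 154 of the pairs have a gap that is called at M06-2X/def2-TZVP: at ωB97M-V/def2-TZVP the order is kept in 148 of these, turned round in none and too close to call in 6; the count takes in this pair too.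

With a further pair of the class in view, take the gap at M06-2X/def2-TZVP as the estimate of the gap at ωB97M-V/def2-TZVP, usually to within 0.4 kcal/mol; a barrier by itself moves by 1.2 kcal/mol in the median, at least twice as far as a gap (0.2 kcal/mol); these numbers leave aside how near either level comes to the truth.

This pair's own move of the gap, 0.1 kcal/mol, lies within the 0.4 kcal/mol that covers eight cases of ten; the 3,5-difluorophenyl member has the lower barrier at M06-2X/def2-TZVP and at ωB97M-V/def2-TZVP alike: the order holds.

How often such an estimate holds was counted on some computed cases of the class; for further cases it may hold less often.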